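In the reaction `C[N:8]1[C:9](=[O:1])[C:4](=O)[CH:7]=[C:3]1c1ccc([N+](=O)[O-])cc1>>C/[N:8]=[C:3](\c1ccc([N+](=O)[O-])cc1)[CH:7]=[C:4]=O.[C-:9]#[O+:1]`, a methyl group sits on the ring nitrogen N8, a para-nitrophenyl group on C3 and a hydrogen on C7, while C9 and C4 are neighbouring carbonyl carbons, with C9 bonded to O1 and to N8. The step drawn here, read from left to right, is a loss of carbon monoxide from a pyrrole-2,3-dione to an imidoylketene. The reactant is one molecule, neutral overall, built on a five-membered ring of one nitrogen and four carbons, with a carbon-carbon double bond and two adjacent carbonyl groups. The product side holds two molecules: an open chain with an imine at one end and a ketene at the other, and carbon monoxide. The chain contains every atom of the reactant except C9 and O1, and carbon monoxide consists of exactly those two atoms. No pair of atoms that is unbonded in the reactant is bonded on the product side. Two bonds are gone: N8-C9 and C9-C4, the two ring bonds at C9. C9 ends bonded to O1 alone, and the C9-O1 double bond of the reactant is drawn as a triple bond, with a formal negative charge on C9 and a formal positive charge on O1. In the chain, N8-C3 rises to a double bond, which is the imine. C7-C3 drops to a single bond, and C4-C7 rises to a double bond. C4, the former ketone carbon, is now the ketene carbon, doubly bonded to C7 and to its oxygen. Energies, geometries and harmonic frequencies alike come from B3LYP-D3(BJ)/def2-SVP, gas phase; the two reaction energies told here are taken between the separate, relaxed molecules of the two sides, as the product side's energy less the reactant side's; in this class one molecule becomes two; each species counts as an ideal gas at 1 atm, 298.15 K. In electronic energy the reaction energy is 40.7 kcal/mol, in free energy 24.0 kcal/mol: this step's correction comes to -16.7 kcal/mol. One molecule ends as two, so vibration has turned into free motion: the entropy term alone comes to -13.4 kcal/mol; zero-point energy and thermal enthalpy make up the other -3.3 kcal/mol of the correction. Over 8,144 computed steps of every class in which one molecule becomes two (up to 24 non-hydrogen atoms), the median correction is -15.1 kcal/mol, four in five from -17.1 kcal/mol to -13.3 kcal/mol; without a class to go by, the estimate is the electronic reaction energy less 15.1 kcal/mol, give or take 2.0 kcal/mol. The margin is too narrow for some kinds of splitting, though, which take off about 18 kcal/mol. The 226 steps counted for this class have their median correction at -16.5 kcal/mol, and four in five of the corrections lie between -17.0 kcal/mol and -15.8 kcal/mol; this step's own correction lies inside that range. The finer rule puts the reaction energy in free energy of a further step of the class at its electronic reaction energy less 16.5 kcal/mol, margin 0.7 kcal/mol, that range's farthest reach from its median; the margins told here describe the correction's spread, not the reaction energy's accuracy. On this step, by the count of molecules alone, 40.7 kcal/mol less 15.1 kcal/mol gives 25.6 kcal/mol, 1.6 kcal/mol from the computed 24.0 kcal/mol: inside the count's margin of 2.0 kcal/mol. The class's rule yields 40.7 kcal/mol less 16.5 kcal/mol, that is 24.2 kcal/mol, and leaves 0.2 kcal/mol to the computed 24.0 kcal/mol: inside the class's margin of 0.7 kcal/mol; on this step the class's rule is the closer of the two. This step's electronic reaction energy is better taken from ωB97M-V/def2-TZVP, which on the same geometries gives +29.8 kcal/mol.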